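In `C[S@+:9]([CH2-:8])[CH2:6]/[CH:3]=[CH:5]/C>>C[S:9][CH2:8][C@H:5](C)[CH:3]=[CH2:6]`, the bond C5-C8 forms. The bond C6-S9 breaks. As drawn, from left to right, this step is a [2,3]-sigmatropic rearrangement of an allylic sulfonium or ammonium ylide. The reactant `[CH2-:8][S@@+:9](C)[CH2:6]/[CH:3]=[CH:5]/C` is a neutral molecule with two formal charges on neighbouring atoms: S9 bears the positive charge and C8, a methylene carbon, bears the negative one. S9 holds three carbon substituents: a methyl group outside the bond changes, the charged methylene C8, and the allylic methylene C6. With three different carbon groups and a lone pair, S9 is a stereocentre as drawn. C6 is joined to C3, and C3 carries a double bond to C5. That double bond is drawn trans, with C6 on one side and the methyl group of C5 on the other. Each of the two alkene carbons carries one hydrogen. The atoms S9, C8, C5, C3 and C6 are the reacting atoms, and at the saddle point they form a ring of five atoms. The new carbon-carbon bond C5-C8 joins the two ends of the chain C8, S9, C6, C3, C5: the charged methylene carbon and the methyl-bearing alkene carbon. C6-S9 breaks, which detaches the allylic methylene from sulfur. C3-C6 rises to a double bond and C5-C3 drops to a single bond. C8-S9 is drawn single on both sides. The product `[CH2:6]=[CH:3][C@@H:5](C)[CH2:8][S:9]C` is an uncharged sulfide: S9 now bears the methyl group and C8, C5 is a new stereocentre bearing hydrogen, methyl, C8 and C3, and C6 is the methylene end of a terminal vinyl group. Electronic energies in the gas phase, barriers from the reactant at its lowest located minimum; both levels on geometries from B3LYP-D3(BJ)/def2-SVP. This step's barrier is 1.8 kcal/mol at B3LYP/def2-SVP and 1.2 kcal/mol at B3LYP-D3(BJ)/def2-SVP: it moves by -0.6 kcal/mol. The class's own record, 31 steps computed alike: a median move of -0.6 kcal/mol, eight of ten from -1.5 kcal/mol to +0.1 kcal/mol: this step lies inside that span. For a next step of this class computed alike: add the class's median to the barrier at B3LYP/def2-SVP and allow for 0.9 kcal/mol: in eight of ten or more of these steps the sum lay that near the barrier at B3LYP-D3(BJ)/def2-SVP. For this step too the sum came within the allowance: 1.2 kcal/mol, 0.0 kcal/mol from its barrier at B3LYP-D3(BJ)/def2-SVP; without the median added the miss is 0.6 kcal/mol; this step is itself among the 31 steps counted.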